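Which bonds have to be made and broken in `C[B:2](C)[C@H:1]1[CH:9]=[CH:6][CH:8]=[C:3]1c1cccc(C#N)c1>>C[B:2](C)[C@@:3]1(c2cccc(C#N)c2)[CH:1]=[CH:9][CH:6]=[CH:8]1`, and what does each reacting atom carry on either side of the arrow? The step drawn here, read from left to right, is a [1,5]-sigmatropic shift of a boryl group around a cyclopentadiene ring.

B2-C3 has to be made and B2-C1 has to be broken; those are the one bond that forms and the one bond that breaks. Four ring bonds change as well: C1-C9 rises to a double bond, C8-C6 rises to a double bond, C3-C8 drops to a single bond and C6-C9 drops to a single bond.

The reactant holds a five-membered carbon ring, read round as C1, C9, C6, C8, C3 and closing back on C1. Its two double bonds are C6-C9 and C3-C8, and its remaining ring bonds are single. C1 is the one saturated ring carbon and a stereocentre as drawn; it carries one hydrogen and the boron atom B2. B2 has three carbon neighbours, C1 and two methyl groups, and no charge is drawn on it. C3 is a doubly bonded ring carbon with no hydrogen; its substituent is a phenyl ring carrying a cyano group in the meta position. C6, C8 and C9 each carry one hydrogen. C1 and C3 are directly bonded ring neighbours, so the carbon that receives B2 is the one next to the carbon that gives it up. The methyl groups stay on B2, the hydrogen stays on C1, and the cyanophenyl group stays on C3.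

The product `C[B:2](C)[C:3]1(c2cccc(C#N)c2)[CH:1]=[CH:9][CH:6]=[CH:8]1` is again a cyclopentadiene, now with C3 as its saturated ring carbon, bearing both B2 and the cyanophenyl group, and with C1 as a doubly bonded ring carbon bearing its hydrogen.

In this class one molecule passes through the saddle point; level, geometries and harmonic frequencies: B3LYP-D3(BJ)/def2-SVP; an ideal gas, 298.15 K, 1 atm; barriers count from the reactant at its lowest located minimum. The Gibbs free energy of activation is the electronic barrier plus the changes in zero-point energy and thermal enthalpy, plus the entropy term, which is minus the temperature times the change in entropy. 9.7 kcal/mol in electronic energy, 10.8 kcal/mol in free energy: a correction of +1.1 kcal/mol. By itself the entropy term is +1.8 kcal/mol: on one molecule's way to the saddle point, translation and nearly all rotation stay as they were. In the 46 reactions counted for this class the median correction is +0.8 kcal/mol, four in five from +0.3 kcal/mol to +1.2 kcal/mol; here it lies inside that range. Adding 0.8 kcal/mol to the electronic barrier of each of these reactions gave the one in free energy to within 0.5 kcal/mol in at least four cases in five: the margin to keep. 9.7 kcal/mol plus 0.8 kcal/mol makes 10.5 kcal/mol; computed: 10.8 kcal/mol; the gap, 0.3 kcal/mol, lies inside the margin.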